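Question: how high is the barrier of the step `[N-:3]=[N+:8]=[O:7].COC(=O)O[C:5]1=[CH:2]CCCC1>>COC(=O)O[C@@:5]12CCCC[C@@H:2]1[N:3]=[N:8][O:7]2`, and on what does the quoted value depend?

In `COC(=O)O[C:5]1=[CH:2]CCCC1` the carbonate group sits through its oxygen on C5, and C5 is double-bonded to C2, which carries one hydrogen. The carbocycle of the alkene is six-membered as drawn. In `[N-:3]=[N+:8]=[O:7]` N3 is the terminal nitrogen, N8 the central atom and O7 the other terminus.

As drawn, from left to right, this step is a 1,3-dipolar cycloaddition of nitrous oxide to an alkene.

O7 must reach C5 and N3 must reach C2: O7-C5 forms and N3-C2 forms. C5-C2 drops to a single bond, and O7-N8 drops to a single bond. The reacting atoms form a ring of five atoms at the transition state.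

The forecaster reasoned that the linear dipole would be very stable and would have to bend at N8 at a cost in distortion energy. The forecaster expected the carbonate oxygen on C5 to donate into the double bond, and that donation should trim the barrier. The ring-embedded double bond should add some cost of its own, and the carbonate was thought to be only a moderate donor. Trading two pi bonds for two sigma bonds should pay, but the lost stabilization of the dipole and the weak nitrogen-oxygen bond of the product should take some of that back. The forecaster concluded that the step would release energy on balance.

How high, then, is the saddle point? The setting, unless another is named: electronic energy, ωB97M-V/def2-TZVP//B3LYP-D3(BJ)/def2-SVP, the gas phase, with a barrier measured from the separated molecules. The calculation gives a 31.1 kcal/mol barrier at ωB97M-V/def2-TZVP//B3LYP-D3(BJ)/def2-SVP in the gas phase, in electronic energy, above the separated molecules. The blind forecast of 25.0 kcal/mol for the barrier in electronic energy above the separated molecules at ωB97M-V/def2-TZVP//B3LYP-D3(BJ)/def2-SVP in the gas phase lies 6.1 kcal/mol under the calculated value.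

The two partners also form a complex at the reactant end of the path, and that minimum is a second starting point. Counting from there yields a 35.1 kcal/mol barrier at ωB97M-V/def2-TZVP//B3LYP-D3(BJ)/def2-SVP in the gas phase, in electronic energy, above the complex of the two partners. Counted from the complex of the two partners the barrier in electronic energy at B3LYP-D3(BJ)/def2-SVP in the gas phase is 6.2 kcal/mol higher than counted from the separated molecules. The depth of the complex is no sharp number here: in a double-zeta basis close partners borrow each other's basis functions, and that lowers both the complex and the transition state by a few kcal/mol against the separated molecules.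

The level of theory comes next. Keeping the structures of the saddle point and of the minima on both sides as B3LYP-D3(BJ)/def2-SVP gave them, the barrier in electronic energy above the separated molecules in the gas phase is 24.9 kcal/mol at B3LYP-D3(BJ)/def2-SVP, 29.7 kcal/mol at B3LYP/6-31G(d), 25.4 kcal/mol at PBE0-D3(BJ)/def2-SVP and 31.1 kcal/mol at ωB97M-V/def2-TZVP. Two of these changes can also be put as shifts. Set against B3LYP-D3(BJ)/def2-SVP, B3LYP/6-31G(d)//B3LYP-D3(BJ)/def2-SVP raises the barrier, counted from the separated molecules, by 4.8 kcal/mol; both barriers are in electronic energy in the gas phase. Likewise, set against B3LYP-D3(BJ)/def2-SVP, PBE0-D3(BJ)/def2-SVP//B3LYP-D3(BJ)/def2-SVP moves the barrier, counted from the separated molecules, by 0.5 kcal/mol: the two values count as about the same; both barriers are in electronic energy in the gas phase.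

Solvent models come last, beginning with the polar medium. At B3LYP-D3(BJ)/def2-SVP, in electronic energy, a conductor-like polarizable continuum model of acetonitrile in place of the gas phase moves the barrier, counted from the separated molecules, by 0.5 kcal/mol: the two values count as about the same. At B3LYP-D3(BJ)/def2-SVP, in electronic energy, the SMD (solvation model based on density) continuum model of acetonitrile in place of the gas phase lowers the barrier, counted from the separated molecules, by 1.1 kcal/mol. The second medium receives the same two treatments. At B3LYP-D3(BJ)/def2-SVP, in electronic energy, a conductor-like polarizable continuum model of toluene in place of the gas phase moves the barrier, counted from the separated molecules, by 0.4 kcal/mol: the two values count as about the same. At B3LYP-D3(BJ)/def2-SVP, in electronic energy, the SMD (solvation model based on density) continuum model of toluene in place of the gas phase moves the barrier, counted from the separated molecules, by 0.4 kcal/mol: the two values count as about the same.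

Now to where the step leads. The path ends at a -11.9 kcal/mol reaction energy at ωB97M-V/def2-TZVP//B3LYP-D3(BJ)/def2-SVP in the gas phase, in electronic energy, between the minima at the two ends of the path. The geometry's own level has a -4.5 kcal/mol reaction energy at B3LYP-D3(BJ)/def2-SVP in the gas phase, in electronic energy, between the minima at the two ends of the path. The step comes to a -16.7 kcal/mol reaction energy at ωB97M-V/def2-TZVP//B3LYP-D3(BJ)/def2-SVP in the gas phase, in electronic energy, between the separate, relaxed molecules of the two sides. The blind forecast of -18.0 kcal/mol for the reaction energy in electronic energy between the separate, relaxed molecules of the two sides at ωB97M-V/def2-TZVP//B3LYP-D3(BJ)/def2-SVP in the gas phase lies 1.3 kcal/mol under the calculated value and counts as a hit.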